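In `n1n(c([c:8](c1)[Cl:2])C)CC(=O)N1CCN(CC1)c1ccc(Cl)c(c1)OC.c1c[n-:9]nc1>>N1(C(Cn2nc[c:8](-[n:9]3nccc3)c2C)=O)CCN(c2ccc(Cl)c(OC)c2)CC1.[Cl-:2]`, C8 carries Cl2, and its two ring neighbours are a carbon with one hydrogen and a carbon with a methyl group. That methyl-bearing carbon is bonded to the ring nitrogen that holds the methylene of the amide side chain. The substrate ring has five members, two of them adjacent nitrogens. The pyrazolide is a ring of the same size, also with two adjacent nitrogens. Its formal negative charge stands on N9. Between the two sides, C8-N9 forms and C8-Cl2 breaks, and chloride appears as the second product. The change drawn is an attack by an anion at an aromatic carbon that carries a halogen. How high is the barrier of this step? Does one saddle point carry one number or several, once the kind of energy and the zero of the count are varied?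

Throughout, energies are gas-phase electronic energy, measured from the separated molecules, save where noted. OrbMol v2 (a neural network potential) yielded energies and geometries. In this setting this step has a 12.3 kcal/mol barrier, in electronic energy, above the isolated molecules. The path was followed from one initial conformer.

What does the barrier become when the bare electronic energy gives way to free energy? The treatment of low modes after Grimme gives each vibration an entropy between that of a harmonic oscillator and that of a free rotor, closer to the rotor the softer the vibration, and it leaves zero-point energy and enthalpy harmonic. The same saddle point then carries a 24.9 kcal/mol barrier, in free energy (1 atm, 298 K, low modes treated after Grimme), above the separate molecules. On the scale of free energy, the barrier counted from the separate molecules stands 12.6 kcal/mol higher than in electronic energy.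

From where is the barrier counted: the separate molecules, or the minimum in which the two partners lie together? The second choice gives a 39.6 kcal/mol barrier, in electronic energy, above the complex of both partners. Counting from the two partners' complex instead of the isolated molecules adds 27.3 kcal/mol to the electronic barrier. Its free-energy counterpart is a 39.0 kcal/mol barrier, in free energy, above the complex of the two partners.

Where does the step go, with C8-N9 formed and Cl2 gone as chloride? The step has a -26.5 kcal/mol reaction energy, in electronic energy, between the minima at either end, where the products stay together as one complex (a count from the complex of the reactants, not from the separated molecules). The potential aims to copy ωB97M-V/def2-TZVPD. To match DFT on similar steps, the energy of the saddle point was lowered by three tenths of a kcal/mol.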